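`C[C:7](=[CH2:8])[CH2:3][S@@:4](C)=[N:1]S(=O)(=O)C#N`

Start at the sulfur. S4 carries a methyl group, a double bond to N1 and the methylene carbon C3. N1 carries a sulfonyl group, and that sulfonyl group carries a cyano group. C3 is joined to C7, which bears a second methyl group and a double bond to the methylene end C8. Running along the drawing, N1, S4, C3, C7 and C8 make a chain of five atoms, with N1 and C8 at its two ends.

As drawn, the step runs `C[C:7](=[CH2:8])[CH2:3][S@@:4](C)=[N:1]S(=O)(=O)C#N>>C[C:7]([CH2:8][N:1](S(=O)(=O)C#N)[S:4]C)=[CH2:3]`.

As drawn, from left to right, this step is a [2,3] rearrangement of an allyl sulfilimine to an N-allyl sulfenamide.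

C8-N1 forms and C3-S4 breaks. C7-C3 rises to a double bond, and C8-C7 and N1-S4 drop to single bonds. In the product, N1 holds C8, S4 and the sulfonyl group, and S4 still holds its methyl group.

How high is the climb to the saddle point of this step? And which number deserves the name of barrier, once the kind of energy, the method and the surroundings are all open to choice?

To fix the terms, the level is ωB97M-V/def2-TZVP//B3LYP-D3(BJ)/def2-SVP in the gas phase, the energies are given in electronic energy and a barrier is counted from the reactant at its lowest located minimum, unless something else is named. For this rearrangement the calculation finds a barrier that comes to 26.8 kcal/mol in electronic energy above the reactant at its lowest located minimum at ωB97M-V/def2-TZVP//B3LYP-D3(BJ)/def2-SVP in the gas phase.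

Zero-point energy is the next term, and with it the step has a barrier that comes to 25.7 kcal/mol in electronic energy with zero-point energy above the reactant at its lowest located minimum at ωB97M-V/def2-TZVP//B3LYP-D3(BJ)/def2-SVP in the gas phase. Enthalpy comes next, with a barrier that comes to 25.6 kcal/mol in enthalpy above the reactant at its lowest located minimum at ωB97M-V/def2-TZVP//B3LYP-D3(BJ)/def2-SVP in the gas phase.

The free energy of activation is the difference in free energy between the saddle point and the reactant, and it is the quantity that enters a rate.

Here the step shows a barrier that comes to 25.6 kcal/mol in free energy (harmonic, 1 atm) above the reactant at its lowest located minimum at ωB97M-V/def2-TZVP//B3LYP-D3(BJ)/def2-SVP in the gas phase. The treatment of the low modes is the next setting, with a barrier that comes to 25.6 kcal/mol in free energy (low modes after Grimme, 1 atm) above the reactant at its lowest located minimum at ωB97M-V/def2-TZVP//B3LYP-D3(BJ)/def2-SVP in the gas phase. The standard state is the last setting of this kind, and there the step has a barrier that comes to 25.6 kcal/mol in free energy (harmonic, 1 M) above the reactant at its lowest located minimum at ωB97M-V/def2-TZVP//B3LYP-D3(BJ)/def2-SVP in the gas phase and a barrier that comes to 25.6 kcal/mol in free energy (low modes after Grimme, 1 M) above the reactant at its lowest located minimum at ωB97M-V/def2-TZVP//B3LYP-D3(BJ)/def2-SVP in the gas phase.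

What does the choice of method do to the climb?

Level after level on the same structures (the saddle point and the minima on both sides, from B3LYP-D3(BJ)/def2-SVP), the barrier in electronic energy above the reactant at its lowest located minimum in the gas phase reads 17.0 kcal/mol at B3LYP-D3(BJ)/def2-SVP, 23.5 kcal/mol at PBE0-D3(BJ)/def2-TZVP, 23.0 kcal/mol at ωB97X-D/6-311+G(d,p), 26.5 kcal/mol at ωB97X-D/def2-TZVP and 26.8 kcal/mol at ωB97M-V/def2-TZVP. Counted against the level of the geometries, going from B3LYP-D3(BJ)/def2-SVP to PBE0-D3(BJ)/def2-TZVP//B3LYP-D3(BJ)/def2-SVP, in electronic energy in the gas phase, raises the barrier, counted from the reactant at its lowest located minimum, by 6.5 kcal/mol. Then going from B3LYP-D3(BJ)/def2-SVP to ωB97X-D/6-311+G(d,p)//B3LYP-D3(BJ)/def2-SVP, in electronic energy in the gas phase, raises the barrier, counted from the reactant at its lowest located minimum, by 6.0 kcal/mol. Then going from B3LYP-D3(BJ)/def2-SVP to ωB97X-D/def2-TZVP//B3LYP-D3(BJ)/def2-SVP, in electronic energy in the gas phase, raises the barrier, counted from the reactant at its lowest located minimum, by 9.5 kcal/mol.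

Solvent comes last, with two continuum models for each of two solvents. The barrier, counted from the reactant at its lowest located minimum, rises by 1.1 kcal/mol on the way from the gas phase into a conductor-like polarizable continuum model of toluene, at B3LYP-D3(BJ)/def2-SVP, in electronic energy, and the barrier, counted from the reactant at its lowest located minimum, rises by 2.1 kcal/mol on the way from the gas phase into a conductor-like polarizable continuum model of acetonitrile, at B3LYP-D3(BJ)/def2-SVP, in electronic energy. Then the barrier, counted from the reactant at its lowest located minimum, moves by 0.2 kcal/mol on the way from the gas phase into the SMD (solvation model based on density) continuum model of toluene, at B3LYP-D3(BJ)/def2-SVP, in electronic energy: the two values count as about the same. Then the barrier, counted from the reactant at its lowest located minimum, rises by 1.6 kcal/mol on the way from the gas phase into the SMD (solvation model based on density) continuum model of acetonitrile, at B3LYP-D3(BJ)/def2-SVP, in electronic energy.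

Where does the step lead?

The step has a reaction energy that comes to -20.8 kcal/mol in electronic energy between the minima at the two ends of the path at B3LYP-D3(BJ)/def2-SVP in the gas phase.

It shows a reaction energy that comes to -12.7 kcal/mol in electronic energy between the minima at the two ends of the path at ωB97M-V/def2-TZVP//B3LYP-D3(BJ)/def2-SVP in the gas phase.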